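Which bonds have to be made and broken in `CC(C)CC(C)(C)[C:1]#[CH:2].Cl[B:4](Cl)[Cl:6]>>CC(C)CC(C)(C)/[C:1](=[CH:2]/[Cl:6])[B:4](Cl)Cl`? C1-B4 and C2-Cl6 are new on the product side, and B4-Cl6 is gone from it.

The step drawn here, read from left to right, is a haloboration of an alkyne, boron and the halogen adding to one side over four centres.

What are the two molecules on the left? `[CH:2]#[C:1]C(C)(C)CC(C)C` is a terminal alkyne. C2 is its end carbon and bears a hydrogen atom, and C1, the inner carbon, bears a tertiary alkyl group. `Cl[B:4](Cl)[Cl:6]` is boron trichloride, with B4 at its centre and Cl6 as one of its three chlorine atoms.

What stands on the right? `CC(C)CC(C)(C)/[C:1](=[CH:2]/[Cl:6])[B:4](Cl)Cl` is a single molecule, an alkene that carries a dichloroboryl group and a chlorine atom. C1-C2, a triple bond in the alkyne, is a double bond here.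

Which carbon takes which atom? Boron sits on C1, the carbon with the tertiary alkyl group. Cl6 sits on C2, the carbon with the hydrogen atom.

How is the double bond drawn? B4 and Cl6 stand cis across C1-C2, and the tertiary alkyl group stands trans to Cl6.

Both reaction energies are differences between the separate, relaxed molecules of the two sides, product side less reactant side; the geometries, the harmonic frequencies and the energies all come from one level, B3LYP-D3(BJ)/def2-SVP in the gas phase; throughout this class two molecules become one.

This step's reaction energy is -18.5 kcal/mol in electronic energy and -15.9 kcal/mol with zero-point energy: a correction of +2.6 kcal/mol.

Joining two molecules into one turns part of their free motion into vibrations; each vibration holds zero-point energy even at absolute zero, and the product side carries more of that energy: the surplus is the correction.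

Class aside, over 30,156 computed steps in which two molecules become one, none larger than 28 non-hydrogen atoms, the median of the corrections is +4.5 kcal/mol and four in five fall between +3.4 kcal/mol and +5.6 kcal/mol; a step of an unknown class can go by the rule by the count of molecules: add 4.5 kcal/mol to its electronic reaction energy, with a margin of 1.1 kcal/mol. That count is mostly of cycloadditions, though, and a whole class of any kind can lie outside its margin.

In this one class 87 steps are counted: median correction +2.7 kcal/mol, four fifths of them between +2.4 kcal/mol and +3.0 kcal/mol; this step lies inside that range.

The reaction energy with zero-point energy of a further step of this class is estimated as its electronic reaction energy plus 2.7 kcal/mol, the margin being 0.3 kcal/mol (how far that range reaches from its median: at least four in five of the counted steps stay within that margin); the margins told here describe the correction's spread, not the reaction energy's accuracy.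

For this step the count of molecules alone leads to -14.0 kcal/mol, the calculation to -15.9 kcal/mol: a gap of 1.9 kcal/mol, outside the count's margin of 1.1 kcal/mol.

Worked with the class's median, -18.5 kcal/mol plus 2.7 kcal/mol comes to -15.8 kcal/mol, which lies 0.1 kcal/mol from the computed -15.9 kcal/mol, inside the class's margin of 0.3 kcal/mol; of the two the class's rule lands nearer.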